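A: Start with the five-membered ring of `C[Si:2](C)(C)[C@@H:4]1[CH:7]=[CH:3][CH:8]=[C:1]1c1ccco1`. C4 carries a trimethylsilyl group and a hydrogen, and its ring neighbour C1 carries a furan ring.

B: So the silicon stands one carbon away from the furan-bearing atom. What has to change to reach `C[Si](C)(C)C1(c2ccco2)C=CC=C1`?

A: Si2-C4 breaks and Si2-C1 forms, so the silyl group passes from C4 to C1. C1 then carries both groups, and C4 keeps its hydrogen. The ring's double bonds have to shift with it. C4-C7 and C8-C3 each rise to a double bond, while C1-C8 and C3-C7 each drop to a single bond.

B: Where do the geometries come from?

A: The saddle point and the minima on both sides were optimised at B3LYP-D3(BJ)/def2-SVP. Every other level is a single point on those geometries.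

B: Then three questions are open. How high is the barrier for this silyl shift, what does each other level give for it, and how far do those numbers stand from the geometry's own?

A: What follows is electronic energy at B3LYP-D3(BJ)/def2-SVP in the gas phase wherever nothing else is named, with each barrier counted from the reactant at its lowest located minimum. For the passage of silicon from C4 to C1, the calculation finds a barrier in electronic energy above the reactant at its lowest located minimum at B3LYP-D3(BJ)/def2-SVP in the gas phase that comes to 17.4 kcal/mol.

B: Take the other levels name by name.

A: The opening single point gives a barrier in electronic energy above the reactant at its lowest located minimum at B3LYP/6-31G(d)//B3LYP-D3(BJ)/def2-SVP in the gas phase that comes to 19.0 kcal/mol.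

B: And the next level?

A: On the same structures, the step has a barrier in electronic energy above the reactant at its lowest located minimum at PBE0-D3(BJ)/def2-TZVP//B3LYP-D3(BJ)/def2-SVP in the gas phase that comes to 15.5 kcal/mol.

B: What about the one behind it?

A: Here the silyl shift comes with a barrier in electronic energy above the reactant at its lowest located minimum at M06-2X/6-311+G(d,p)//B3LYP-D3(BJ)/def2-SVP in the gas phase that comes to 14.9 kcal/mol.

B: That leaves one name with two basis sets.

A: The first brings a barrier in electronic energy above the reactant at its lowest located minimum at ωB97X-D/def2-SVP//B3LYP-D3(BJ)/def2-SVP in the gas phase that comes to 17.4 kcal/mol. The second brings a barrier in electronic energy above the reactant at its lowest located minimum at ωB97X-D/6-311+G(d,p)//B3LYP-D3(BJ)/def2-SVP in the gas phase that comes to 17.8 kcal/mol.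

B: Now the two ends of the step, in the same order of levels. Where does `C[Si](C)(C)C1(c2ccco2)C=CC=C1` stand against `C[Si](C)(C)[C@@H]1C=CC=C1c1ccco1`?

A: The geometry's own level assigns the step a reaction energy in electronic energy between the separate, relaxed molecules of the two sides at B3LYP-D3(BJ)/def2-SVP in the gas phase that comes to 7.5 kcal/mol. The next single point has a reaction energy in electronic energy between the separate, relaxed molecules of the two sides at B3LYP/6-31G(d)//B3LYP-D3(BJ)/def2-SVP in the gas phase that comes to 8.5 kcal/mol. After it stands a reaction energy in electronic energy between the separate, relaxed molecules of the two sides at PBE0-D3(BJ)/def2-TZVP//B3LYP-D3(BJ)/def2-SVP in the gas phase that comes to 7.4 kcal/mol. Then comes a reaction energy in electronic energy between the separate, relaxed molecules of the two sides at M06-2X/6-311+G(d,p)//B3LYP-D3(BJ)/def2-SVP in the gas phase that comes to 5.7 kcal/mol. The pair with the shared name closes the list, first with a reaction energy in electronic energy between the separate, relaxed molecules of the two sides at ωB97X-D/def2-SVP//B3LYP-D3(BJ)/def2-SVP in the gas phase that comes to 6.5 kcal/mol, and then with a reaction energy in electronic energy between the separate, relaxed molecules of the two sides at ωB97X-D/6-311+G(d,p)//B3LYP-D3(BJ)/def2-SVP in the gas phase that comes to 6.2 kcal/mol.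

B: Back to the saddle point. Set each barrier against the geometry's own level, one at a time.

A: For the first name, going from B3LYP-D3(BJ)/def2-SVP to B3LYP/6-31G(d)//B3LYP-D3(BJ)/def2-SVP, in electronic energy in the gas phase, raises the barrier, counted from the reactant at its lowest located minimum, by 1.6 kcal/mol.

B: The next?

A: In the second case, going from B3LYP-D3(BJ)/def2-SVP to PBE0-D3(BJ)/def2-TZVP//B3LYP-D3(BJ)/def2-SVP, in electronic energy in the gas phase, lowers the barrier, counted from the reactant at its lowest located minimum, by 1.9 kcal/mol. For the third, going from B3LYP-D3(BJ)/def2-SVP to M06-2X/6-311+G(d,p)//B3LYP-D3(BJ)/def2-SVP, in electronic energy in the gas phase, lowers the barrier, counted from the reactant at its lowest located minimum, by 2.5 kcal/mol.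

B: And the pair at the end?

A: With the first of the pair, going from B3LYP-D3(BJ)/def2-SVP to ωB97X-D/def2-SVP//B3LYP-D3(BJ)/def2-SVP, in electronic energy in the gas phase, moves the barrier, counted from the reactant at its lowest located minimum, by 0.0 kcal/mol, which counts as about the same. With its partner, going from B3LYP-D3(BJ)/def2-SVP to ωB97X-D/6-311+G(d,p)//B3LYP-D3(BJ)/def2-SVP, in electronic energy in the gas phase, moves the barrier, counted from the reactant at its lowest located minimum, by 0.4 kcal/mol, which counts as about the same.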